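`C[C:6](=O)[O:7][C:5](=O)[O:9]O`

C6-O9 forms, while C6-O7 breaks and C5-O9 breaks. That is what the drawn structures demand of `C[C:6](=O)[O:7][C:5](=O)[O:9]O` on its way to `C[C:6](=O)[O:9]O` and `O=[C:5]=[O:7]`. Read the labels with care. O7 is the bridging oxygen between the acetyl carbon C6 and the carbonate carbon C5. O9 is the inner oxygen of the hydroperoxy group and sits on C5. The acetyl group therefore changes partners, handing O7 over and taking O9, and the fragment left is C5 with its carbonyl oxygen and O7. In the drawn product C5-O7 rises to a double bond. At the saddle point the reacting atoms C6, O7, C5 and O9 form a ring of four atoms.

What has to be known before any energy is quoted? Where the structures come from. The saddle point and the minima on both sides of it were optimised at B3LYP-D3(BJ)/def2-SVP in the gas phase; the other levels are single points on those same structures. The convention comes next: unless something else is named, an energy here is an electronic energy at B3LYP-D3(BJ)/def2-SVP in the gas phase, and a barrier is counted from the minimum at the reactant end of the path.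

How high is the barrier at the geometry's own level, and what do the two further levels make of the same saddle point? Here is what the calculation returns: on the geometries optimised at B3LYP-D3(BJ)/def2-SVP, the saddle point's and those of the minima on both sides, the barrier in electronic energy above the minimum at the reactant end of the path in the gas phase comes to 32.3 kcal/mol at B3LYP-D3(BJ)/def2-SVP, 33.7 kcal/mol at B3LYP/def2-SVP and 37.4 kcal/mol at M06-2X/def2-TZVP.

A barrier alone says nothing about where the path ends. What lies between the two minima? At the geometry's own level the step has a reaction energy of -19.9 kcal/mol in electronic energy between the minima at the two ends of the path at B3LYP-D3(BJ)/def2-SVP in the gas phase. The single points of the second level yield a reaction energy of -19.6 kcal/mol in electronic energy between the minima at the two ends of the path at B3LYP/def2-SVP//B3LYP-D3(BJ)/def2-SVP in the gas phase. The third level assigns the step a reaction energy of -18.3 kcal/mol in electronic energy between the minima at the two ends of the path at M06-2X/def2-TZVP//B3LYP-D3(BJ)/def2-SVP in the gas phase.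

A sceptic still wants the differences in the barrier spelled out, level by level and in the same order. Which way does each one go, and by how much? For the first of the two, set against B3LYP-D3(BJ)/def2-SVP, B3LYP/def2-SVP//B3LYP-D3(BJ)/def2-SVP raises the barrier, counted from the minimum at the reactant end of the path, by 1.4 kcal/mol, both in electronic energy in the gas phase. For the second, set against B3LYP-D3(BJ)/def2-SVP, M06-2X/def2-TZVP//B3LYP-D3(BJ)/def2-SVP raises the barrier, counted from the minimum at the reactant end of the path, by 5.1 kcal/mol, both in electronic energy in the gas phase.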